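`CC(C)[N:7]=[C:2]=O.O=[CH2:1]`

The single change sits on N7: in `CC(C)[N:7]=[C:2]=O` the nitrogen of the isocyanate carries an isopropyl group, in `CC(=O)[N:7]=[C:2]=O` an acetyl group. The partner is `C=O` in both members. N7 is itself a reacting atom, and the varied group is bonded directly to it.

What has to happen between reactants and product? The labelled reaction of the isopropyl member is `CC(C)[N:7]=[C:2]=O.O=[CH2:1]>>CC(C)[NH:7][C:2](=O)[CH:1]=O`. C2-C1 forms, N7-H1 forms and C1-H1 breaks. The four atoms C1, C2, N7 and H1 make up the ring of four atoms at the transition state. The acetyl member has the same list of bonds and gives `CC(=O)NC(=O)C=O`.

How high is the barrier in each member, and what does the exchange on N7 do to it? On the convention: unless something else is named, an energy here is an electronic energy at B3LYP-D3/TZVP in the gas phase, and a barrier is counted from the separate reactants, each as the data set optimised it on its own. The energies are the RGD1 data set's own, at B3LYP-D3/TZVP; the set assigned each saddle point to its reaction with a trained classifier and reports no path followed from any of them at a DFT level; bond orders and charges are ours, at B3LYP-D3(BJ)/def2-SVP on the data set's geometries. For the pair the calculation finds that from the isopropyl member to the acetyl member the barrier in electronic energy at B3LYP-D3/TZVP in the gas phase (above the separate reactants, each as the data set optimised it on its own) goes up by 3.2 kcal/mol, from 66.9 kcal/mol to 70.1 kcal/mol.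

What does each saddle point look like? A word on terms comes before the bonds: by bond order is meant the Wiberg bond order in the IAO basis, by charge the IAO charge, at B3LYP-D3(BJ)/def2-SVP on the data set's geometries. The varied group stands on N7. The bond to ask about at this atom is N7-H1, and with it the bond that gives up the same hydrogen, C1-H1. For the acetyl group, at the transition state of the acetyl member, N7-H1 is less advanced than C1-H1.

How does the breaking bond compare with the new carbon-carbon bond? With isopropyl on nitrogen, C1-H1 is further along than C2-C1 at the transition state of the isopropyl member. With acetyl there, at the transition state of the acetyl member, C1-H1 is further along than C2-C1.

Set side by side, how do the two saddle points compare bond by bond and atom by atom? In the computed bond orders and charges, the two members are about the same in the share of its change in bond order that C2-C1 has made, the share of its change in bond order that N7-H1 has made, the share of its change in bond order that C1-H1 has made, the charge on H1, the charge on N7 and the charge on C2, all at the transition state.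

What charge sits on the carbon that hands over its hydrogen? The analysis assigns 0.02 e on C1 at the transition state of the isopropyl member and 0.04 e on C1 at the transition state of the acetyl member.

Where does each saddle point stand between its two sides? By the bond orders, the transition state is central in both members.

And what does the step give back in energy once the product is made? Here the reaction energy in electronic energy at B3LYP-D3/TZVP in the gas phase (between the molecules of the two sides, each as the data set optimised it on its own) for the isopropyl member, -20.1 kcal/mol, and that for the acetyl member, -20.5 kcal/mol, are about the same.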